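`[H]/N=[CH:4]/[NH:2]C/[CH:1]=[CH:3]\C`

Bonds C4-C3, N2-C1 and N2-C4 are the ones to watch in `[H]/N=[CH:4]/[NH:2]C/[CH:1]=[CH:3]\C>>[H]/N=[CH:4]/[CH:3](C)[CH:1]1C[NH:2]1`. The bonds that change in this step: a carbon-carbon bond forms, a carbon-nitrogen bond forms, a carbon-nitrogen bond breaks and a carbon-carbon double bond becomes a single bond; the members of its class, steps that start from one molecule, drawn from two public data sets and recomputed here, share this pattern. Membership goes by the changing bonds and by which of them share an atom, not by what else the molecule bears; the largest member has 10 non-hydrogen atoms.

C4-C3 forms, N2-C1 forms, N2-C4 breaks and C1-C3 drops to a single bond. The starting molecule is a single open chain, an amidine. C4 is the carbon at its centre: it bears one hydrogen, a double bond to a nitrogen that carries one hydrogen, and a single bond to N2. N2 bears one hydrogen and a methylene carbon, and that methylene carbon is joined to C1. C1 bears one hydrogen and is joined by a double bond to C3, which bears one hydrogen and a methyl group. One atom of the chain, the methylene carbon, stands between N2 and C1, so joining these two closes a ring. At the saddle point C1, C3, C4 and N2 form a ring of four atoms. New in the product is a ring of three atoms, an aziridine, made of N2, C1 and the methylene carbon, with one hydrogen on N2. C3 is now a saturated carbon bearing C1, C4, the methyl group and one hydrogen.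

Electronic energies in the gas phase, barriers from the minimum at the reactant end of the path; both levels on geometries from B3LYP-D3(BJ)/def2-SVP. From B3LYP/def2-SVP to B3LYP-D3(BJ)/def2-SVP this step's barrier goes from 82.0 kcal/mol to 80.2 kcal/mol: by -1.8 kcal/mol. For that change the class's median is -0.7 kcal/mol over 182 steps computed alike; eight of ten lie between -1.8 kcal/mol and +0.2 kcal/mol; this step lies at the lower edge of that span. Here the allowance outweighs the class's median move, -0.7 kcal/mol; for a next step of this class computed alike, add the class's median to its barrier at B3LYP/def2-SVP and allow 1.1 kcal/mol either way for the barrier at B3LYP-D3(BJ)/def2-SVP: eight of ten or more of the counted steps lay inside. Left as it stands, this step's 82.0 kcal/mol at B3LYP/def2-SVP lies 1.8 kcal/mol from its barrier at B3LYP-D3(BJ)/def2-SVP; once the median is added the distance is 1.1 kcal/mol (the sum: 81.3 kcal/mol): within the allowance. The 182 steps counted include this step.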